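A: Start and end carry the same bonds, the same ethoxy group on the oxime nitrogen and the same pair of methyl groups on the saturated ring, and this drawing serves for both. `CCO/N=C1\CC(Nc2c[c:4]([F:3])[c:10]([c:7](c21)[F:2])-[c:6]1[c:9]2c(cc[nH:8]2)cc[cH:5]1)(C)C`

B: The moving part is the bond C10-C6, which joins a fluorinated benzene ring to the six-membered half of an indole. That benzene ring is also fused to a six-membered ring holding the oxime carbon, a methylene carbon, the dimethyl carbon and a ring nitrogen. What happens here is a biaryl-type turn through the plane.

A: Where did the numbers come from?

B: The energies and geometries were taken from a neural network potential, OrbMol v2.

A: What stands around the moving bond, and what meets what on the way through?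

B: Around C10-C6, C9 belongs to a fused ring, C5 bears a hydrogen, C4 bears a fluorine and C7 bears a fluorine. Going through the plane brings C4 past C5 and C7 past C9.

A: Tell me first what the forecaster made of the drawing alone.

B: The forecaster saw F2 and F3 on one side and H5 and the fusion atom C9 on the other, and judged these obstacles real but small. Both fluorines were thought to resist coplanarity, while conjugation across the bond argued for a moderate twist rather than a perpendicular one, and a weak attraction between H8 and a fluorine was expected to hold the twist back. In the flat form, F3 was pictured pressing against H5, a mild clash like that in a difluorinated biphenyl. F2 was pictured meeting the edge of the indole bearing H8, where the five-membered ring splayed the nitrogen backward and the polarised hydrogen made the contact partly attractive, though crowded. The oxime carbon was taken to buttress F2 only slightly, through the lone pair of the imine nitrogen, and the dimethyl carbon was dismissed as too far away to matter. Both rings were expected to splay in-plane at the saddle point, at a cost above that of plain biphenyl and far below that of truly bulky groups, and on this reasoning the forecaster committed to a modest barrier.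

A: What geometry did the calculation find along the turn?

B: The twist of one ring against the other is about 55° at the start, 1° in the transition structure and about 55° at the end. At the saddle point the torsion C4-C10-C6-C9 comes to 179°. The angle C10-C6-C9 goes from 122° at the start to 129° in the transition structure and to 122° at the end. At the saddle point C10-C6 measures 1.52 Å; it is 1.48 Å at the start and 1.48 Å at the end.

A: And the contacts at the passage?

B: At the transition state, where C4 meets C5, F3···H5 is down to 1.88 Å. Where C7 passes C9, F2···H8 closes to 1.75 Å at the saddle point.

A: What was the method trained to copy?

B: The potential imitates ωB97M-V in def2-TZVPD.

A: On what scale do the energies stand?

B: The measure is gas-phase electronic energy, from the first minimum. The path runs through a saddle point 13.6 kcal/mol above the start. The path was traced from a single initial conformer.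

A: Where does the path finish?

B: The end lies at 0.3 kcal/mol against the start, which counts as level.

A: How did the forecast fare?

B: The guess for the barrier, 6.5 kcal/mol, proved 7.1 kcal/mol too low. On the twist at the start the forecaster named 50°, which is about 5° too narrow.

A: Which route stayed outside the work?

B: The passage with C4 facing C9 was not computed.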